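`[OH+]=C([CH:5]=[CH2:8])/[C:1](C(F)(F)F)=[CH:6]/Cl`

The bonds to make or cut back are C8-C6, C8-C5 and C1-C6, in this reaction: `[OH+]=C([CH:5]=[CH2:8])/[C:1](C(F)(F)F)=[CH:6]/Cl>>OC1=[C:1](C(F)(F)F)[C@H:6](Cl)[CH2:8][CH+:5]1`. As drawn, from left to right, this step is a Nazarov cyclisation.

The reactant is a ketone with a hydrogen on its oxygen, and the positive charge is drawn on that oxygen. The carbonyl carbon has no label and carries two unsaturated arms. One arm is a vinyl group: C5 stands next to the carbonyl carbon and bears one hydrogen, and C8 is the open end, a methylene end with two hydrogens. The other arm starts at C1, which bears a trifluoromethyl group and stands next to the carbonyl carbon as well. C1 is double-bonded to C6, and C6 bears one hydrogen and one chlorine. Read along the skeleton, C8, C5, the carbonyl carbon, C1 and C6 make a chain of five carbons, with C8 and C6 at its two ends. Those two ends are the atoms that have to meet. C8-C6 forms. C8-C5 drops to a single bond. C1-C6 drops to a single bond. Nothing leaves the molecule: the chlorine, the trifluoromethyl group and the hydrogen on oxygen all stay on.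

The product has a new five-membered ring, all of carbon. Its oxygen is now a hydroxyl group on a ring carbon, and that carbon is double-bonded to C1. C6 now holds the chlorine, one hydrogen and the new bond to C8, and it is a stereocentre, drawn as one configuration. C8 is a ring methylene. C5 bears one hydrogen and the positive charge as drawn.

Both barriers are electronic energies in the gas phase, counted from the reactant at its lowest located minimum, on geometries from B3LYP-D3(BJ)/def2-SVP. From M06-2X/def2-TZVP to ωB97M-V/def2-TZVP this step's barrier goes from 19.9 kcal/mol to 19.2 kcal/mol: by -0.7 kcal/mol. Of its class 130 steps are computed alike: for them that move has a median of -0.7 kcal/mol, and eight of ten lie between -1.4 kcal/mol and -0.2 kcal/mol: this step lies inside that span. A next step of this class computed alike: its barrier at M06-2X/def2-TZVP plus the class's median, give or take 0.7 kcal/mol, is what to expect at ωB97M-V/def2-TZVP: it held in eight of ten or more of these steps. For this step the sum is 19.2 kcal/mol and the barrier at ωB97M-V/def2-TZVP 19.2 kcal/mol: 0.0 kcal/mol apart, within the allowance; taken as it is, the barrier at M06-2X/def2-TZVP misses that at ωB97M-V/def2-TZVP by 0.7 kcal/mol; this step is one of the 130 steps counted.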